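The cyclopropyl member: `C[Si:7](C)(C)[N:1](C1CC1)[CH:8]=[O:2]>>C[Si:7](C)(C)[O:2]/[CH:8]=[N:1]/C1CC1`. The 4-cyanophenyl member: `C[Si:7](C)(C)[N:1](c1ccc(C#N)cc1)[CH:8]=[O:2]>>C[Si:7](C)(C)[O:2]/[CH:8]=[N:1]/c1ccc(C#N)cc1`. Each of the two reactions drawn here, read from left to right, is a 1,3-shift of a silyl group from nitrogen to oxygen.

The single change between the two structures lies on N1: the cyclopropyl member carries a cyclopropyl ring there, and the 4-cyanophenyl member carries a benzene ring with a cyano group para to the ring carbon bonded to N1. The rest of the two reactants is identical. Each reactant is a silylated formamide in which N1 bears three groups: the changed group, a trimethylsilyl group attached through Si7, and a formyl group attached through C8, with O2 doubly bonded to C8. In both reactions a new Si7-O2 bond forms and Si7-N1 breaks, so the silyl group passes from N1 to O2, with C8 standing between those two atoms. N1-C8 rises to a double bond, and C8-O2 drops to a single bond. The changed group is therefore bonded directly to a reacting atom, N1, the atom that gives up its bond to silicon. The bond that joins this group to N1 is drawn intact on both sides of each reaction. The products are silyl formimidates, each with the trimethylsilyl group on O2, the hydrogen still on C8 and the changed group still on N1. As drawn, O2 and the group on N1 stand trans across the new double bond in both products.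

The energies in both media rest on the geometries optimised in the gas phase; the kind of energy and the level stay the same throughout: electronic energy, at B3LYP-D3(BJ)/def2-SVP; gaps of 1.0 kcal/mol or less are left uncalled; either member's barrier starts from the reactant at its lowest located minimum. In the gas phase the calculation gives 21.6 kcal/mol for the cyclopropyl member and 19.6 kcal/mol for the 4-cyanophenyl member: the 4-cyanophenyl member has the lower barrier, by 2.0 kcal/mol. In a conductor-like polarizable continuum model of acetonitrile the barrier is 22.8 kcal/mol for the cyclopropyl member and 20.3 kcal/mol for the 4-cyanophenyl member: the 4-cyanophenyl member has the lower barrier, by 2.5 kcal/mol. The cyclopropyl member's barrier moves by +1.2 kcal/mol from the gas phase to the conductor-like model of acetonitrile, the 4-cyanophenyl member's by +0.7 kcal/mol: the gap (the 4-cyanophenyl member's barrier less the cyclopropyl member's) goes from -2.0 kcal/mol to -2.5 kcal/mol and so moves by 0.5 kcal/mol. Across 244 counted pairs of 171 reactions in this class, a gap moves by 0.2 kcal/mol in the median where a barrier moves by 0.8 kcal/mol (sizes alone), and by 0.5 kcal/mol or less in eight pairs of ten; among the 162 pairs with a called gap in the gas phase the order is the same in the conductor-like model of acetonitrile for 152, the other way round for none and too close to call for 10; this pair is among those counted. For a further pair of this class, the gap in the gas phase stands for the gap in the conductor-like model of acetonitrile, give or take 0.5 kcal/mol in eight cases of ten; the barriers themselves move at least twice as far: 0.8 kcal/mol in the median against 0.2 kcal/mol; the 0.5 kcal/mol comes from the spread of the gaps' moves and says nothing of the error of the continuum model. This pair's own move of the gap, 0.5 kcal/mol, lies within the 0.5 kcal/mol that covers eight cases of ten; and the order stands: the lower barrier is the 4-cyanophenyl member's in the gas phase and in the conductor-like model of acetonitrile.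

How often such an estimate holds was counted on some computed cases of the class; for further cases it may hold less often.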